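Start with what hangs on the ring, in the reaction as drawn: `O=C(C(F)(F)F)[C@H:4]1[CH:2]=[CH:7][CH2:5][C:1](=O)[O:9]1>>O=[C:1]=[O:9].O=C(C(F)(F)F)/[CH:4]=[CH:2]/[CH:7]=[CH2:5]`. As drawn, from left to right, this step is a retro-hetero-Diels-Alder loss of carbon dioxide from a 3,6-dihydro-2-pyranone to a diene.

What is the starting molecule `O=[C:1]1[CH2:5][CH:7]=[CH:2][C@H:4](C(=O)C(F)(F)F)[O:9]1`? It is a cyclic ester, a six-membered ring of five carbon atoms and one oxygen atom, O9. Go round it with me. O9 links C1 and C4. C1 is the ester carbonyl carbon: it has a double bond to an oxygen outside the ring, a single bond to O9 and a single bond to C5. C5 is a methylene group between C1 and C7. C7 and C2 each carry one hydrogen and share the ring's carbon-carbon double bond. C4 is bonded to C2 and O9, carries one hydrogen and is drawn as a stereocentre. What else sits at C4? A trifluoroacetyl group: a ketone carbonyl whose carbon also bears a trifluoromethyl group. It is the ring's one carbon substituent.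

Which bonds change? Two bonds break, C5-C1 and C4-O9, and that opens the ring on both sides of the C1 and O9 pair. O9-C1 rises to a double bond, and with the oxygen already on C1 this pair is now carbon dioxide, `O=C=O`. In the carbon chain, C5-C7 rises to a double bond, C2-C4 rises to a double bond, and C7-C2 drops to a single bond. The result is the open-chain diene `[CH2:5]=[CH:7]/[CH:2]=[CH:4]/C(=O)C(F)(F)F`: C5 is a methylene end, C4 keeps the ketone carbonyl and its hydrogen, and the C2-C4 double bond is drawn trans.

In this class one molecule passes through the saddle point; level, geometries and harmonic frequencies: B3LYP-D3(BJ)/def2-SVP, gas phase; both barriers count from the reactant at its lowest located minimum. The energy that vibrations keep at absolute zero, the zero-point energy, differs between starting point and saddle point: that difference is added. 40.0 kcal/mol in electronic energy, 37.7 kcal/mol with zero-point energy: a correction of -2.3 kcal/mol. 491 reactions of the class are counted: their median correction is -2.5 kcal/mol, and four of five run from -2.8 kcal/mol to -2.1 kcal/mol. For a further reaction of the class: its electronic barrier less 2.5 kcal/mol, margin 0.4 kcal/mol: enough in at least four of five counted reactions. For this reaction the median correction gives 37.5 kcal/mol, the computed barrier 37.7 kcal/mol: a gap of 0.2 kcal/mol, inside the margin. This step's electronic barrier is better taken from ωB97M-V/def2-TZVP, which on the same geometries gives 47.1 kcal/mol.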